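The forecaster pictured a single event on seeing `Cc1ccc([C:9]2=[CH:4][CH2:1]C[CH2:6]2)cc1>>Cc1ccc([C:9]2=[CH:6]C[CH:1]=[CH:4]2)cc1.[H][H]`. The step drawn here, read from left to right, is a loss of dihydrogen from a five-membered ring (a 1,4-elimination across the ring).

Anyone can read the drawing the same way. The starting ring has five atoms and one double bond, and a benzene ring with a methyl group hangs off one alkene carbon. That carbon is C9, and its partner in the double bond is C4. C1 is joined to C4, C6 is joined to C9, and one ring methylene links C1 and C6. H1 sits on C1 and H6 sits on C6. The H1-C1 bond breaks, the C6-H6 bond breaks, and H1-H6 forms. C1-C4 rises to a double bond, C9-C6 rises to a double bond, and C4-C9 drops to a single bond. What comes out is a ring with two double bonds, still joined to the benzene ring, plus a molecule of dihydrogen.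

The forecaster reasoned that the ring would already hold the two leaving hydrogens close together. It expected little distortion to be needed to bring them into contact. The forecaster thought the aryl group would lower the barrier a little through conjugation with the new diene. It judged the distant methyl group to do essentially nothing. The forecaster argued that two strong carbon-hydrogen bonds would have to be substantially broken before the hydrogen-hydrogen bond had developed. It expected the product pair to be only weakly favoured in enthalpy. It reasoned that the release of a diatomic would help the free energy through entropy. It judged the barrier from that balance. The forecaster pictured carbon-hydrogen bonds stretched past their normal length and still unsevered. It expected a hydrogen-hydrogen distance that would be contracted and still longer than in free hydrogen. The forecaster concluded that both bond changes would be about equally advanced. It concluded that the transition state would be central.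

Now the energy of the step. Barriers are counted from the reactant at its lowest located minimum; unless something else is named they are given in free energy (harmonic, 1 atm), in the gas phase, at PBE0-D3(BJ)/def2-TZVP//B3LYP-D3(BJ)/def2-SVP. For the whole change the calculation gives a 19.0 kcal/mol reaction energy in free energy (harmonic, 1 atm) between the separate, relaxed molecules of the two sides at PBE0-D3(BJ)/def2-TZVP//B3LYP-D3(BJ)/def2-SVP in the gas phase. At this level the step is uphill even with entropy counted, so the forecast that the product pair would be weakly favoured does not hold. Getting the two hydrogens off the ring takes a barrier in free energy (harmonic, 1 atm) above the reactant at its lowest located minimum at PBE0-D3(BJ)/def2-TZVP//B3LYP-D3(BJ)/def2-SVP in the gas phase that comes to 55.6 kcal/mol. The blind forecast of 62.0 kcal/mol for the barrier in free energy (harmonic, 1 atm) above the reactant at its lowest located minimum at PBE0-D3(BJ)/def2-TZVP//B3LYP-D3(BJ)/def2-SVP in the gas phase came out 6.4 kcal/mol too high.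

The contact between the two hydrogens comes next. Here the optimised structure has an H1-H6 distance of 0.99 Å at the transition state. The forecast of 0.95 Å for H1-H6 came out 0.04 Å too short, which counts as a hit. For comparison, the path closes with an H1-H6 distance of 0.76 Å at the product end of the path.

Then the bonds that break. One of them opens the path with an H1-C1 distance of 1.11 Å at the reactant end of the path and comes to an H1-C1 distance of 1.59 Å at the transition state. The other shows a C6-H6 distance of 1.11 Å at the reactant end of the path and then a C6-H6 distance of 1.56 Å at the transition state. The forecast of 1.45 Å for C6-H6 came out 0.11 Å too short. Side by side, H1-C1 at the transition state, 1.59 Å, and C6-H6, 1.56 Å, are about the same.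

Lengths tell a chemist only part of the story, and charges and bond orders fill in the rest. The charges are IAO charges and the bond orders are of Wiberg's kind, in the IAO basis, at B3LYP-D3(BJ)/def2-SVP. The calculation places 0.12 e on H1 at the reactant end of the path and then 0.00 e on H1 at the transition state. The partner hydrogen shows 0.12 e on H6 at the reactant end of the path and then 0.01 e on H6 at the transition state. One ring carbon has -0.24 e on C1 at the reactant end of the path and then -0.15 e on C1 at the transition state. The other ring carbon has -0.24 e on C6 at the reactant end of the path and then -0.16 e on C6 at the transition state.

The three bonds to the leaving hydrogens carry H1-H6 with a bond order of 0.49, H1-C1 with a bond order of 0.39 and C6-H6 with a bond order of 0.40. The three ring bonds show C1-C4 with a bond order of 1.41, C9-C6 with a bond order of 1.34 and C4-C9 with a bond order of 1.42. H1-H6 has covered 49% of the way to its product bond order. Of the two bonds that break, H1-C1 has covered 59% of the way to its product bond order, and C6-H6 has covered 57% of the way to its product bond order. H1-C1 and C6-H6 are about equally far along at the transition state. Along the path H1-C1 and C6-H6 change together. Along the path the bonds change in one stage. The three forming and breaking bonds have made 55% of their change in bond order on average at the transition state. The blind forecast that the transition state would be central holds: the transition state is central.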